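What can I read off this step from its two molecules, and which bonds does it make?

Start with the groups on and next to the reacting atoms, all of which stand in the drawing: `FC(F)(F)[C:7]#[N+:6][S-:9].N#CC[N:4]=[CH2:1]>>N#CC[N:4]1[C:7](C(F)(F)F)=[N:6][S:9][CH2:1]1`. The step drawn here, read from left to right, is a 1,3-dipolar cycloaddition of a nitrile sulfide to an imine.

On the left, the nitrile sulfide `FC(F)(F)[C:7]#[N+:6][S-:9]` has three reacting atoms in a row: C7, N6 and S9. C7 carries a trifluoromethyl group and is joined by a triple bond to N6. N6 bears a formal positive charge and is bonded to S9, which bears a formal negative charge and has no other neighbour. The imine `[CH2:1]=[N:4]CC#N` has its reacting atoms in a double bond between N4 and C1. C1 is a methylene end with two hydrogens. N4 carries a methylene group, and that methylene carries a cyano group.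

The product `N#CC[N:4]1[CH2:1][S:9][N:6]=[C:7]1C(F)(F)F` contains one five-membered ring and shows no formal charges. Two new bonds stand on the product side, and none is gone outright. C7-N4 forms, joining the carbon of the nitrile sulfide to the imine nitrogen. S9-C1 forms, joining the sulfur to the methylene end. N4-C1 drops to a single bond, and N4 ends up bonded to three carbons. C7-N6 is drawn double on the product side, where it was triple in the nitrile sulfide.

One set of geometries, optimised at B3LYP-D3(BJ)/def2-SVP, serves both levels; a reaction energy is the difference between the separate, relaxed molecules of the two sides; the comparison is of electronic energies in the gas phase. At B3LYP-D3(BJ)/def2-SVP this step's reaction energy is -51.3 kcal/mol; at B3LYP-D3(BJ)/def2-TZVP it is -46.2 kcal/mol, a shift of +5.1 kcal/mol. For this class (69 counted steps), the median shift is +5.1 kcal/mol and eight of ten fall between +3.6 kcal/mol and +6.6 kcal/mol; this step is among those counted and lies inside that span. For a further step in this class, the estimate of the reaction energy at B3LYP-D3(BJ)/def2-TZVP is the value at B3LYP-D3(BJ)/def2-SVP plus 5.1 kcal/mol, give or take 1.5 kcal/mol, as far as that span reaches from the median; the margin tells how well the one level can stand in for the other in this class, not how accurate either is. Worked on this step, -51.3 kcal/mol plus 5.1 kcal/mol makes -46.2 kcal/mol: the value at B3LYP-D3(BJ)/def2-TZVP, to the tenth. On the same geometries the more reliable ωB97M-V/def2-TZVP gives this step a reaction energy of -57.3 kcal/mol.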